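Let us start with what is on the board. The diene `[CH2:4]=[CH:5]/[CH:9]=[CH:8]\C` carries a methyl group on C8, while its other terminus, C4, is a plain methylene end. The alkene partner `[CH2:2]=[CH:3]C(=O)N(C)C` carries the dimethylamide group on C3, and C2 is again a methylene end. In the product `C[C@H:8]1[CH:9]=[CH:5][CH2:4][C@H:3](C(=O)N(C)C)[CH2:2]1` we read a six-membered ring in which C3 still bears the amide group and C8 still bears the methyl group. Two bonds form, C4-C3 and C8-C2. C5-C9 rises to a double bond. C4-C5 drops to a single bond, C9-C8 drops to a single bond, and C3-C2 drops to a single bond. At the saddle point the reacting atoms form a ring of six atoms, with the diene s-cis and the approach endo.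

Now we ask the question that sounds simple. How high is the barrier of this step? And which number do we mean when we say that? Before any energy goes on the board we fix our convention: the level is ωB97M-V/def2-TZVP//B3LYP-D3(BJ)/def2-SVP in the gas phase and the energies are given in electronic energy, unless something else is named; a barrier is counted from the separated molecules.

With that settled, the optimised saddle point shows a barrier in electronic energy above the separated molecules at ωB97M-V/def2-TZVP//B3LYP-D3(BJ)/def2-SVP in the gas phase that comes to 22.3 kcal/mol. What does the vibrational ground state add? Including it, we obtain a barrier in electronic energy with zero-point energy above the separated molecules at ωB97M-V/def2-TZVP//B3LYP-D3(BJ)/def2-SVP in the gas phase that comes to 24.3 kcal/mol. Next on our ladder stands a barrier in enthalpy above the separated molecules at ωB97M-V/def2-TZVP//B3LYP-D3(BJ)/def2-SVP in the gas phase that comes to 23.3 kcal/mol. The free energy of activation is the free energy of the transition state minus that of the starting molecules, with thermal and entropic terms at a chosen temperature and standard state included. In the harmonic treatment we write down a barrier in free energy (harmonic, 1 atm) above the separated molecules at ωB97M-V/def2-TZVP//B3LYP-D3(BJ)/def2-SVP in the gas phase that comes to 38.3 kcal/mol. What happens when the low modes are handled differently? Then we have a barrier in free energy (low modes after Grimme, 1 atm) above the separated molecules at ωB97M-V/def2-TZVP//B3LYP-D3(BJ)/def2-SVP in the gas phase that comes to 38.6 kcal/mol. And with the other standard state? For that the calculation gives a barrier in free energy (low modes after Grimme, 1 M) above the separated molecules at ωB97M-V/def2-TZVP//B3LYP-D3(BJ)/def2-SVP in the gas phase that comes to 36.7 kcal/mol.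

Now we hold the geometries and change the level. Side by side, with the saddle point and the minima on both sides kept as optimised at B3LYP-D3(BJ)/def2-SVP, the barrier in electronic energy above the separated molecules in the gas phase comes to 15.7 kcal/mol at B3LYP-D3(BJ)/def2-SVP, 21.5 kcal/mol at M06-2X/def2-TZVP, 14.1 kcal/mol at PBE0-D3(BJ)/def2-SVP, 19.8 kcal/mol at ωB97X-D/def2-SVP and 22.3 kcal/mol at ωB97M-V/def2-TZVP. Against the level of the geometry itself, going from B3LYP-D3(BJ)/def2-SVP to PBE0-D3(BJ)/def2-SVP//B3LYP-D3(BJ)/def2-SVP, in electronic energy in the gas phase, lowers the barrier, counted from the separated molecules, by 1.6 kcal/mol. In the next column, going from B3LYP-D3(BJ)/def2-SVP to ωB97X-D/def2-SVP//B3LYP-D3(BJ)/def2-SVP, in electronic energy in the gas phase, raises the barrier, counted from the separated molecules, by 4.1 kcal/mol. And for the remaining functional, going from B3LYP-D3(BJ)/def2-SVP to M06-2X/def2-TZVP//B3LYP-D3(BJ)/def2-SVP, in electronic energy in the gas phase, raises the barrier, counted from the separated molecules, by 5.8 kcal/mol.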